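In `CN[CH:3](C[CH:5]=[O:4])[OH:6]>>CN[C:3](C[CH2:5][OH:4])=[O:6]`, C5-H3 and O4-H6 have to be made and C3-H3 and O6-H6 broken: how far apart do the barriers of this step lie in two kinds of calculation, where does the step stand among its like, and what is to be allowed for on a next step of the same class?

The class of this step gathers steps that start from one molecule, drawn from two public data sets and recomputed alike, in each of which, as here, a carbon-hydrogen bond forms, a hydrogen-oxygen bond forms, a carbon-hydrogen bond breaks, a hydrogen-oxygen bond breaks, a carbon-oxygen single bond becomes a double bond and a carbon-oxygen double bond becomes a single bond. The class takes in which changing bonds share an atom and leaves out all else in a structure; in size the members go up to 10 non-hydrogen atoms.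

The reactant `CN[CH:3]([OH:6])C[CH:5]=[O:4]` is a chain of three carbons. At one end stands C5, an aldehyde carbon double-bonded to O4 and bearing its own hydrogen. At the other end stands C3, which carries a methylamino group through its nitrogen, a hydroxyl group made up of O6 and H6, and the hydrogen H3. One methylene group links C3 and C5. H3 passes from C3 to C5, as C3-H3 breaks and C5-H3 forms. H6 passes from O6 to O4, as O6-H6 breaks and O4-H6 forms. C3-O6 rises to a double bond and C5-O4 drops to a single bond. At the saddle point the reacting atoms C3, H3, C5, O4, H6 and O6 form a ring of six atoms. The product `CN[C:3](=[O:6])C[CH2:5][OH:4]` is an amide: C3 now bears a double bond to O6, and C5 bears the former H3 and a hydroxyl group made up of O4 and the former H6.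

Geometries from B3LYP-D3(BJ)/def2-SVP; on them electronic energies in the gas phase, barriers from the minimum at the reactant end of the path. The barrier of this step: 42.2 kcal/mol at B3LYP/def2-SVP; 41.2 kcal/mol at B3LYP-D3(BJ)/def2-SVP; the move, -1.0 kcal/mol. Among the 80 steps of its class computed alike the median move is -0.5 kcal/mol; between -1.2 kcal/mol and +0.1 kcal/mol lie eight of ten: this step lies inside that span. A small median move, -0.5 kcal/mol: the allowance is what to mind; for a next step of this class computed alike, add the class's median to its barrier at B3LYP/def2-SVP and allow 0.7 kcal/mol either way for the barrier at B3LYP-D3(BJ)/def2-SVP: the sum lay that near in eight of ten or more of the steps counted. Left as it stands, this step's 42.2 kcal/mol at B3LYP/def2-SVP lies 1.0 kcal/mol from its barrier at B3LYP-D3(BJ)/def2-SVP; the sum with the median, 41.7 kcal/mol, is 0.5 kcal/mol off, within the allowance. This step is one of the 80 steps counted.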